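`CC(=O)[C:7]#[N+:6][O-:1].C[C:8]#[CH:5]`

An acetyl group sits on C7 of the nitrile oxide `CC(=O)[C:7]#[N+:6][O-:1]`, and a methyl group sits on C8 of the alkyne `C[C:8]#[CH:5]`; the other alkyne carbon, C5, bears one hydrogen. The reaction as drawn is `CC(=O)[C:7]#[N+:6][O-:1].C[C:8]#[CH:5]>>CC(=O)[c:7]1[n:6][o:1][cH:5][c:8]1C`.

As drawn, from left to right, this step is a 1,3-dipolar cycloaddition of a nitrile oxide to an alkyne.

What does each molecule bring to the step? The nitrile oxide brings a chain of three atoms, C7, N6 and O1. C7 is joined to N6 by a triple bond, and its one other neighbour is the carbonyl carbon of the acetyl group. N6 carries the formal positive charge. O1, bonded to N6 alone, carries the formal negative charge. The alkyne brings the triple bond C8-C5, with a methyl carbon on C8 and a hydrogen on C5.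

Which end pairs with which? The two ends of the chain, C7 and O1, take up the new partners. C7-C8 forms, joining the carbon that bears the acetyl group to the carbon that bears the methyl group. O1-C5 forms, joining the oxygen to the carbon that bears the hydrogen. Two bonds form in this one step.

What becomes of the bonds already there? C7-N6 and C8-C5 are drawn as triple bonds in the reactants; in the product each is a bond of the new ring, and neither is triple. N6 and O1 remain joined to each other, and no bond breaks as drawn. The acetyl group and the methyl group keep their own bonds on both sides.

What is new in the product? A ring closes through O1, N6, C7, C8 and C5. C7 bears the acetyl group, C8 the methyl group and C5 its hydrogen, and the formal charges on N6 and O1 are gone.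

Counted from the separated molecules; in this class two molecules meet at the saddle point; all at B3LYP-D3(BJ)/def2-SVP, geometries and harmonic frequencies too, as ideal gases at 298.15 K and 1 atm each. From electronic to Gibbs free energy a barrier adds three changes: zero-point energy, thermal enthalpy, and entropy times minus the temperature. 9.4 kcal/mol in electronic energy, 21.5 kcal/mol in free energy: a correction of +12.1 kcal/mol. The entropy term alone comes to +11.7 kcal/mol: at the saddle point two molecules move as one unit, and free motion has turned into vibration.

Four in five of 118 counted reactions of the class show a correction from +11.8 kcal/mol to +15.2 kcal/mol, median +13.4 kcal/mol; here it lies inside that range. For a further reaction of the class: its electronic barrier plus 13.4 kcal/mol, margin 1.8 kcal/mol: enough in at least four of five counted reactions. Here: 22.8 kcal/mol by the sum, 21.5 kcal/mol by the calculation: 1.3 kcal/mol apart, inside the margin.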